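In `Cl[c:5]1o[cH:7][cH:1][cH:3]1` a chlorine sits on C5, the ring carbon bonded to the ring oxygen and to C3. C7, the other carbon bonded to that oxygen, carries only hydrogen. The partner `c1cc(C[CH:6]=[O:8])co1` holds its aldehyde group, C6 and O8, on a methylene end attached to a second furan ring. The ethyl member carries an ethyl group on C5 in place of the chlorine: `CC[c:5]1o[cH:7][cH:1][cH:3]1`. Nothing else differs.

Which bonds change? For the chloro member the reaction as drawn is `Cl[c:5]1o[cH:7][cH:1][cH:3]1.c1cc(C[CH:6]=[O:8])co1>>Cl[C@@:5]12O[C@@H:7]([CH:1]=[CH:3]1)[C@H:6](Cc1ccoc1)[O:8]2`. C7-C6 forms and C5-O8 forms, so the varied group stands on an atom that gains a bond. In the drawn product C1-C3 rises to a double bond, and C6-O8 drops to a single bond.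

What should the group on C5 do to the barrier? The forecaster reasoned that the barrier would depend on how easily the furan gave up electron density through C7. It reasoned that an ethyl group would push electron density onto C7 and would steady positive character at C5. A chlorine would draw density away and leave C7 a poorer nucleophile. Its lone pairs should offset that penalty only in part. The forecaster expected the ethyl member to have the lower barrier; it guessed the size of the gap between the members as well.

Unless something else is named, an energy here is an electronic energy at ωB97M-V/def2-TZVP on geometries from B3LYP-D3(BJ)/def2-SVP in the gas phase and a barrier is counted from the separated molecules. The blind forecast that the ethyl member would have the lower barrier holds: the barrier in electronic energy above the separated molecules at ωB97M-V/def2-TZVP//B3LYP-D3(BJ)/def2-SVP in the gas phase for the chloro member, 24.3 kcal/mol, is higher than that for the ethyl member, 20.9 kcal/mol. On the size of the gap, the blind forecast of 2.0 kcal/mol for the gap by which the ethyl member would lie below the other, both barriers taken in electronic energy above the separated molecules at ωB97M-V/def2-TZVP//B3LYP-D3(BJ)/def2-SVP in the gas phase, came out 1.4 kcal/mol too small, which counts as a hit. In the calculation, the barrier in electronic energy above the separated molecules at ωB97M-V/def2-TZVP//B3LYP-D3(BJ)/def2-SVP in the gas phase of the chloro member lies 3.4 kcal/mol above that of the ethyl member.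

What do the two transition states look like? By bond order is meant the Wiberg bond order in the IAO basis, at B3LYP-D3(BJ)/def2-SVP. Each has the reacting atoms in a ring of six atoms, exo. The varied group stands on C5, and the bond to ask about is C5-O8, set beside C7-C6. At the transition state of the chloro member, C7-C6 is further along than C5-O8, and at the transition state of the ethyl member, C5-O8 is less advanced than C7-C6. The two members are about the same in the mean share of their change in bond order that the two forming bonds have made, the share of its change in bond order that C7-C6 has made, the share of its change in bond order that C5-O8 has made and the synchronicity, all at the transition state. As for the position along the path, the transition state is central in both members.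

Where does the step end? The chloro member arrives at `Cl[C@]12C=C[C@H](O1)[C@H](Cc1ccoc1)O2` and the ethyl member at `CC[C@]12C=C[C@H](O1)[C@H](Cc1ccoc1)O2`. Between these products and their starting molecules, the reaction energy in electronic energy between the separate, relaxed molecules of the two sides at ωB97M-V/def2-TZVP//B3LYP-D3(BJ)/def2-SVP in the gas phase for the ethyl member, -2.5 kcal/mol, and that for the chloro member, -2.7 kcal/mol, are about the same.

Finally, for the level used for the geometries, the barrier in electronic energy above the separated molecules at B3LYP-D3(BJ)/def2-SVP in the gas phase for the chloro member, 22.1 kcal/mol, is higher than that for the ethyl member, 19.3 kcal/mol.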